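Let us start with what the forecaster could see: the structures, the bonds that change, and what was asked. What it could not see is any number of the calculation. We put the step on the board: `CC(=O)N[CH:5]=[CH2:4].CC(C)[C:6](=[O:1])[O:7][OH:9]>>CC(=O)N[C@@H:5]1[CH2:4][O:9]1.CC(C)[C:6]([OH:1])=[O:7]`. The step drawn here, read from left to right, is an epoxidation of an alkene by a peracid (the Prilezhaev reaction). Partner A is `[CH2:4]=[CH:5]NC(C)=O`, which bears C4 and C5, and partner B is `CC(C)[C:6](=[O:1])[O:7][OH:9]`, which bears O1, C6, O7, O9 and H9.

We read the drawing slowly. C4 is the methylene end of the vinyl group, and C5 carries the amide nitrogen. O9 is the peroxide oxygen that bears H9, O7 is the peroxide oxygen joined to C6, and O1 is the carbonyl oxygen on C6. Three bonds form: C4-O9, C5-O9 and H9-O1. Two break: O9-H9 and O9-O7. On the right of the arrow, the vinyl group has become a three-membered ring with one oxygen in it. Across the same arrow, C4-C5 and C6-O1 each drop to a single bond and O7-C6 rises to a double bond. Three questions now stand on the board: how high the barrier is, how long the two new carbon-oxygen bonds are at the saddle point, and where that saddle point lies along the path.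

The forecaster reasoned that the nitrogen lone pair should push electron density onto C4. It reasoned that the alkene should then be a better nucleophile than an unsubstituted one, and that the peracid oxygen should be the electrophile. The forecaster expected a barrier below that of a plain alkene epoxidation. The forecaster expected O9 to bind preferentially to C4 because that carbon should have the largest coefficient in the highest occupied orbital of partner A. It reasoned that the bond to C5 should stay the longer one because positive charge developing there would be stabilized by the nitrogen. It expected both forming bonds to remain long compared with the final ring bonds. It also expected the peroxide bond to be only moderately stretched and the proton transfer to have only started. The forecaster concluded that the transition state should be early.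

Now we open the calculation. It locates a saddle point with a single imaginary frequency of 424i cm-1, and the path has a single stage. We begin at the methylene end of the new ring. The product ring has C4-O9 at 1.44 Å at the product end of the path, and the saddle point has C4-O9 at 1.96 Å at the transition state. The forecast of 2.00 Å for C4-O9 is 0.04 Å longer than the calculated value and counts as a hit. We move across the ring to the carbon that carries the nitrogen. The product ring has C5-O9 at 1.46 Å at the product end of the path, and the saddle point has C5-O9 at 2.36 Å at the transition state. The forecast of 2.30 Å for C5-O9 is 0.06 Å shorter than the calculated value and counts as a hit. The peroxide link starts with O9-O7 at 1.43 Å at the reactant end of the path and stands with O9-O7 at 1.84 Å at the transition state. For the proton, O9-H9 at the transition state, 1.00 Å, is shorter than H9-O1, 1.67 Å.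

Lengths alone leave open how far each bond has come, so we turn to bond orders. Bond orders are Wiberg bond orders in the IAO basis and charges are IAO charges, at B3LYP-D3(BJ)/def2-SVP. The bond order of C4-O9 at the transition state, 0.39, is larger than that of C5-O9, 0.15. The bond order of O9-H9 at the transition state, 0.73, is larger than that of O9-O7, 0.50. On the scale of progress, C4-O9 has covered 42% of the way to its product bond order at the transition state, and C5-O9 has covered 17% of the way to its product bond order. At the peroxide link, O9-O7 has covered 49% of the way to its product bond order. Around the proton, H9-O1 has covered 8% of the way to its product bond order, and O9-H9 has covered 7% of the way to its product bond order. Along the path C4-O9 changes before C5-O9, and along the path H9-O1 and O9-H9 change together. On average the several forming and breaking bonds stand at 25% of their change in bond order at the transition state. The blind forecast that the transition state would be early holds: the saddle point is early.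

How much charge crosses between the partners? Partner A has given up 0.36 e of charge at the transition state, and partner B has taken up 0.36 e of charge at the transition state. On the orbitals, the gap from the HOMO of partner A to the LUMO of partner B at B3LYP-D3(BJ)/def2-SVP, 6.0 eV, is smaller than the gap from the HOMO of partner B to the LUMO of partner A at B3LYP-D3(BJ)/def2-SVP, 7.5 eV.

That leaves the energies. What follows is enthalpy at ωB97M-V/def2-TZVP on geometries from B3LYP-D3(BJ)/def2-SVP in the gas phase, with each barrier counted from the separated molecules, wherever nothing else is named. The step as a whole has a reaction energy that comes to -45.7 kcal/mol in enthalpy between the separate, relaxed molecules of the two sides at ωB97M-V/def2-TZVP//B3LYP-D3(BJ)/def2-SVP in the gas phase. What does reaching the saddle point cost each partner? The electronic distortion energy of partner A at B3LYP-D3(BJ)/def2-SVP in the gas phase, 2.4 kcal/mol, is smaller than that of partner B, 25.8 kcal/mol. With the interaction term on the board, the 2.4 kcal/mol of electronic energy to distort partner A, the 25.8 kcal/mol of electronic energy to distort partner B and the electronic interaction energy of -17.6 kcal/mol between them add up to the barrier of 10.6 kcal/mol in electronic energy above the separated molecules at B3LYP-D3(BJ)/def2-SVP in the gas phase. We finish with the climb itself, on one set of structures across several methods. Keeping the structures of the saddle point and of the minima on both sides as B3LYP-D3(BJ)/def2-SVP gave them, the barrier in enthalpy above the separated molecules in the gas phase is 10.6 kcal/mol at B3LYP-D3(BJ)/def2-SVP, 12.1 kcal/mol at B3LYP/6-31G(d), 8.8 kcal/mol at B3LYP-D3(BJ)/6-31G(d), 23.7 kcal/mol at M06-2X/6-31G(d) and 22.7 kcal/mol at ωB97M-V/def2-TZVP. The blind forecast of 11.0 kcal/mol for the barrier in enthalpy above the separated molecules at ωB97M-V/def2-TZVP//B3LYP-D3(BJ)/def2-SVP in the gas phase lies 11.7 kcal/mol under the calculated value.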